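`C[C:6]1=[C:4](F)[CH2:8][S:1](=O)(=O)[CH2:3]1`

What changes in the loss of sulfur dioxide from this ring when the fluorine on C4 is replaced by chlorine?

Let us begin with the drawings, `C[C:6]1=[C:4](F)[CH2:8][S:1](=O)(=O)[CH2:3]1` and `C[C:6]1=[C:4](Cl)[CH2:8][S:1](=O)(=O)[CH2:3]1`. Each is a five-membered ring that holds S1, C3, C6, C4 and C8. S1 carries two oxygens, C6 carries a methyl group, and C4 carries the halogen, the one group that varies. The labelled reaction of the fluoro member is `C[C:6]1=[C:4](F)[CH2:8][S:1](=O)(=O)[CH2:3]1>>C[C:6]([C:4](F)=[CH2:8])=[CH2:3].O=[S:1]=O`, and the chloro member is written the same way with chlorine on C4. Now read the bonds off it. C8-S1 and C3-S1 break, and sulfur dioxide leaves. C8-C4 and C6-C3 each rise to a double bond, while C4-C6 drops to a single bond. So the halogen stands on C4, in the middle of the new diene, and next to C8, which gives up its bond to sulfur. It sits on neither breaking bond.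

What might one guess from the structures alone? The forecaster pictured allylic character developing across C6, C4 and C8 at the transition state. It reasoned that the more polarizable chlorine should stabilize that transition state better than fluorine. It also reasoned that the halogen is one bond removed from the breaking bond, so the effect should be slight. The chloro member was expected to have the lower barrier by a small gap.

For the energies, the level is ωB97M-V/def2-TZVP//B3LYP-D3(BJ)/def2-SVP in the gas phase and the energies are given in electronic energy, unless something else is named; a barrier is counted from the reactant at its lowest located minimum. The blind forecast that the chloro member would have the lower barrier does not hold: the barrier in electronic energy above the reactant at its lowest located minimum at ωB97M-V/def2-TZVP//B3LYP-D3(BJ)/def2-SVP in the gas phase for the fluoro member, 33.9 kcal/mol, is lower than that for the chloro member, 35.5 kcal/mol. As for the size of the gap, the blind forecast of 1.5 kcal/mol for the gap by which the chloro member would lie below the other, both barriers taken in electronic energy above the reactant at its lowest located minimum at ωB97M-V/def2-TZVP//B3LYP-D3(BJ)/def2-SVP in the gas phase, came out 3.1 kcal/mol too large. Read from the fluoro member to the chloro member, the barrier in electronic energy above the reactant at its lowest located minimum at ωB97M-V/def2-TZVP//B3LYP-D3(BJ)/def2-SVP in the gas phase of the chloro member lies 1.6 kcal/mol above that of the fluoro member.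

Now look inside each transition state, one bond at a time. Charges are IAO charges and bond orders are Wiberg bond orders in the IAO basis, at B3LYP-D3(BJ)/def2-SVP. The halogen stands next to C8, the carbon of C8-S1. Ask about that bond, then about C3-S1 across the ring. For these two bonds and the atoms at their ends, the two members are about the same in the share of its change in bond order that C8-S1 has made, the share of its change in bond order that C3-S1 has made, the charge on C3 and the charge on S1, all at the transition state. Along the path, the transition state is central in both members. C8 itself is where the two members part: the charge on C8 at the transition state of the fluoro member, -0.39 e, is more negative than that at the transition state of the chloro member, -0.35 e.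

Then go to the end of the step, with the diene and sulfur dioxide apart: the reaction energy in electronic energy between the separate, relaxed molecules of the two sides at ωB97M-V/def2-TZVP//B3LYP-D3(BJ)/def2-SVP in the gas phase for the chloro member, 18.1 kcal/mol, is higher than that for the fluoro member, 15.1 kcal/mol. Finally, set the two barriers side by side once again, from the calculations that gave the geometries: the barrier in electronic energy above the reactant at its lowest located minimum at B3LYP-D3(BJ)/def2-SVP in the gas phase for the chloro member, 21.4 kcal/mol, is higher than that for the fluoro member, 20.0 kcal/mol.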